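On the drawing `N#CC[N:5]=[N+:1]=[N-:8].c1cncc([C:4]#[CH:3])c1>>N#CC[n:5]1[n:1][n:8][cH:3][c:4]1-c1cccnc1` the bonds to be made are N5-C4 and N8-C3, and nothing is drawn as breaking outright; N1-N8 and C4-C3 survive, each as a bond of the new ring. The step drawn here, read from left to right, is a 1,3-dipolar cycloaddition of an azide to an alkyne.

The azide partner is `N#CC[N:5]=[N+:1]=[N-:8]`, a chain of three nitrogens on a cyanomethyl group. N5 is the inner nitrogen of the chain, bonded to a methylene carbon, and that methylene carries the cyano group. N1 is the middle nitrogen, with a formal plus charge and double bonds to N5 and to N8. N8 is the outer nitrogen, with a formal minus charge and no substituent.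

The alkyne partner is `[CH:3]#[C:4]c1cccnc1`, a pyridine with an ethynyl group. C3 is the terminal alkyne carbon and carries one hydrogen. C4 is the inner alkyne carbon, triple-bonded to C3 and joined to the pyridine ring at the carbon that has one carbon between it and the ring nitrogen. The pyridine nitrogen and the cyano group stand outside the bonds that change.

The pairing as drawn is specific: the substituted nitrogen N5 goes to the substituted carbon C4, and the bare nitrogen N8 goes to the hydrogen-bearing carbon C3.

The product `N#CC[n:5]1[n:1][n:8][cH:3][c:4]1-c1cccnc1` has a new five-membered ring of N5, N1, N8, C3 and C4, three nitrogens in a row and two carbons. The cyanomethyl group on N5 and the pyridine ring on C4 now stand on neighbouring ring atoms, and C3 keeps its hydrogen. N1 and N8 bear no substituent.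

Both barriers are electronic energies in the gas phase, counted from the separated molecules, on geometries from B3LYP-D3(BJ)/def2-SVP. This step's barrier reads 11.8 kcal/mol at B3LYP-D3(BJ)/def2-SVP and 15.4 kcal/mol at B3LYP-D3(BJ)/def2-TZVP, a move by +3.6 kcal/mol. That move has a median of +3.6 kcal/mol in its class (131 steps computed alike) and runs from +3.0 kcal/mol to +4.9 kcal/mol in eight of ten: this step lies inside that span. In eight of ten or more of these steps the class's median, added to the barrier at B3LYP-D3(BJ)/def2-SVP, gave the barrier at B3LYP-D3(BJ)/def2-TZVP to within 1.3 kcal/mol: on a next step of the class computed alike allow for that much. On this step itself 11.8 kcal/mol with the median added gives 15.4 kcal/mol, 0.0 kcal/mol from the 15.4 kcal/mol at B3LYP-D3(BJ)/def2-TZVP: within that allowance; taken as it is, the barrier at B3LYP-D3(BJ)/def2-SVP misses that at B3LYP-D3(BJ)/def2-TZVP by 3.6 kcal/mol; this step is one of the 131 steps counted.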